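Study notes, starting from the drawing: `CC(=O)OC[C:7]#[N+:9][CH-:2][C:3](C)=[CH2:8]>>CC(=O)OC[C:7]1=[N:9][CH:2]=[C:3](C)[CH2:8]1`. C7, the carbon of the triple bond to N9, carries an acetoxymethyl group, a methylene joined through oxygen to an acetyl group. N9 carries the formal positive charge and is bonded to C7 and C2, with no other substituent. C2 carries the formal negative charge and one hydrogen. C3, bonded to C2, carries a methyl group and a double bond to the terminal methylene C8. The reactant is an open-chain ylide, neutral overall, with its two formal charges on neighbouring atoms. The terminal alkene sits at one end of the reacting chain and the triple bond at the other. The one new bond joins the two ends: C7-C8 forms. In the same step C3-C8 drops to a single bond and C2-C3 rises to a double bond, and the carbon-nitrogen triple bond becomes a double bond. The product is a neutral molecule with a five-membered ring that contains one nitrogen. In it C8 is a ring methylene, and the formal charges on N9 and C2 are gone.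

The numbers of 53 reactions of our own computing, each, as drawn, a 1,5-electrocyclisation of a C-vinyl nitrile ylide, stand together on a card (a summary in numbers, counted over reactions of one class) of this reaction's class; all of them start from a nitrile ylide with a prop-1-en-2-yl group on the carbanion carbon and a carbon group on the nitrile carbon, a C-vinyl nitrile ylide with methyl on the nitrile carbon and a group on the inner carbon of the vinyl group or a C-vinyl nitrile ylide with a para-substituted phenyl ring on the nitrile carbon. Electronic energies throughout, at ωB97M-V/def2-TZVP//B3LYP-D3(BJ)/def2-SVP in the gas phase; barriers are measured from the minimum at the reactant end of the path. Eight of ten barriers of the card lie between 9.1 kcal/mol and 10.8 kcal/mol; the median is 9.9 kcal/mol. As an estimate for a member left out, the median of the others has a mean absolute error of 0.6 kcal/mol; for 100% of the members it lies within two kcal/mol. Made without this reaction, the estimate is 9.9 kcal/mol. This reaction's barrier from the calculation itself is 11.0 kcal/mol. This reaction's barrier falls over the upper end of the span of eight of ten of the card's barriers. Estimate and calculation lie 1.1 kcal/mol apart, the estimate too low; on the mean the card errs by 0.6 kcal/mol, so this miss is the larger. At the saddle point, C7-C8 measures 2.43 Å to 2.46 Å in eight of ten of the card's reactions, 2.45 Å by the card's estimate and 2.45 Å in the calculation.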